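A: Start with what is drawn. The reactant is `[H]/N=C\[CH:6]=[CH:2]/[C:3](C)=[C:8]=O`. It is an open chain. At one end stands an imine carbon with its nitrogen and the hydrogen on that nitrogen. That imine carbon is bonded to C6.

B: And from C6 onward?

A: C6 is drawn with a double bond to C2. C2 is singly bonded to C3. C3 bears a methyl group and is drawn with a double bond to C8, and C8 carries a doubly bonded oxygen. So C3, C8 and the oxygen make up a ketene unit at the other end of the chain.

B: The product?

A: It is `[H]/N=C\[CH:6]1[C:8](=O)[C:3](C)=[CH:2]1`. The four carbons C6, C2, C3 and C8 now stand in one ring. The imine group hangs on C6 as a substituent, the methyl group stays on C3, and C8 keeps its oxygen as a ring carbonyl.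

B: Then the bookkeeping is short. C6-C8 forms. What about the other three ring bonds?

A: C3-C8 drops to a single bond. C3-C2 rises to a double bond. C2-C6 drops to a single bond. The imine double bond and the carbonyl oxygen are drawn the same on both sides.

B: Four reacting atoms, so the transition state has a ring of four. My questions: where on the path does the transition state lie, do the four bonds change in one go or in turns, and how high is the top?

A: We need conventions for that. On the bonds, by bond order is meant the Wiberg bond order in the IAO basis. On the energies, what follows is electronic energy at B3LYP-D3(BJ)/def2-SVP in the gas phase wherever nothing else is named, with each barrier counted from the minimum at the reactant end of the path.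

B: Take the sequence question.

A: Along the path the bonds change in one stage.

B: Then C6-C8 can serve as the marker. Show me the gap between the chain ends at a point on the climb.

A: The calculation gives that at 26% of the stretch of the path in which the bonds change the electronic energy at B3LYP-D3(BJ)/def2-SVP in the gas phase is 23.1 kcal/mol above the minimum at the reactant end of the path, with C6-C8 at 2.30 Å (bond order 0.23).

B: Where is the top from there?

A: The transition state lies at 40% of the stretch of the path in which the bonds change. Judged by how far the bond changes have come, the transition state is early.

B: And the new bond itself, where does it reach its midpoint?

A: C6-C8 is half changed at 50% of the stretch of the path in which the bonds change.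

B: Now the height.

A: The calculation gives a barrier of 24.9 kcal/mol in electronic energy above the minimum at the reactant end of the path at B3LYP-D3(BJ)/def2-SVP in the gas phase. A single-point energy on the same geometries gives a barrier of 25.3 kcal/mol in electronic energy above the minimum at the reactant end of the path at ωB97M-V/def2-TZVP//B3LYP-D3(BJ)/def2-SVP in the gas phase.

B: Finally the product side. What does the closing ring bond look like where the bond changes end?

A: There the calculation finds that at 98% of the stretch of the path in which the bonds change the electronic energy at B3LYP-D3(BJ)/def2-SVP in the gas phase is 6.7 kcal/mol above the minimum at the reactant end of the path, with C6-C8 at 1.67 Å (bond order 0.82).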